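`[CH:3]#[N+:5][CH2-:2].C[C:7](C)=[N:8]c1ccoc1`

Both reactions start from the same partner, `[CH:3]#[N+:5][CH2-:2]`, and from the same carbon C7, which carries two methyl groups and stands in a double bond to N8. In that partner C3 is the carbon with one hydrogen, and C2 is the methylene end with the formal negative charge. For the 3-furyl member the reaction as drawn is `[CH:3]#[N+:5][CH2-:2].C[C:7](C)=[N:8]c1ccoc1>>C[C:7]1(C)[CH:3]=[N:5][CH2:2][N:8]1c1ccoc1`. The cyclopropyl member is written the same way. Two bonds form in each, C3-C7 and C2-N8, a ring closes, C3-N5 drops from a triple to a double bond, and C7-N8 drops to a single bond.

What differs is the group on N8: `C[C:7](C)=[N:8]c1ccoc1` against `C[C:7](C)=[N:8]C1CC1`. The 3-furyl group is a five-membered ring with one oxygen atom; the cyclopropyl group is a three-membered ring of carbon. The group sits directly on an atom that gains a bond, and C7, the other atom of the double bond, is one atom away from it. Three questions are open. What does this exchange do to the barrier? What happens at the transition state to the new bond at N8, and to the new bond at C7? Where does each step end?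

Unless something else is named, an energy here is an electronic energy at ωB97M-V/def2-TZVP on geometries from B3LYP-D3(BJ)/def2-SVP in the gas phase and a barrier is counted from the separated molecules. In the calculation, from the cyclopropyl member to the 3-furyl member the barrier in electronic energy above the separated molecules at ωB97M-V/def2-TZVP//B3LYP-D3(BJ)/def2-SVP in the gas phase goes down by 1.6 kcal/mol, from 9.1 kcal/mol to 7.5 kcal/mol.

Each transition state can now be read bond by bond. The group stands on N8. The bond to ask about next is C2-N8, the new bond at that atom. C2-N8 at the transition state of the cyclopropyl member, 2.27 Å, is shorter than that bond at the transition state of the 3-furyl member, 2.34 Å. C7 is the neighbour of N8, and the new bond there is C3-C7. C3-C7 at the transition state of the 3-furyl member, 2.26 Å, is shorter than that bond at the transition state of the cyclopropyl member, 2.35 Å.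

Bond orders give a second view of these two bonds, and bond orders are Wiberg bond orders in the IAO basis, at B3LYP-D3(BJ)/def2-SVP. How evenly has the cyclopropyl member formed its two bonds at the transition state? At the transition state of the cyclopropyl member, C3-C7 and C2-N8 are about equally far along. And across the pair? The two members are about the same in the share of its change in bond order that C3-C7 has made and the share of its change in bond order that C2-N8 has made, all at the transition state. Where on the path does the saddle point lie? The transition state is early in both members.

The step ends at `C[C:7]1(C)[CH:3]=[N:5][CH2:2][N:8]1c1ccoc1` and `C[C:7]1(C)[CH:3]=[N:5][CH2:2][N:8]1C1CC1`, each with its group still on N8. Between the two sides the calculation arrives at a reaction energy of -64.5 kcal/mol in electronic energy between the separate, relaxed molecules of the two sides at ωB97M-V/def2-TZVP//B3LYP-D3(BJ)/def2-SVP in the gas phase for the cyclopropyl member. Next to it stands a reaction energy of -65.5 kcal/mol in electronic energy between the separate, relaxed molecules of the two sides at ωB97M-V/def2-TZVP//B3LYP-D3(BJ)/def2-SVP in the gas phase for the 3-furyl member.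

A second pair of barriers stands beside the two already named: the barrier in electronic energy above the separated molecules at B3LYP-D3(BJ)/def2-SVP in the gas phase for the 3-furyl member, 5.7 kcal/mol, is lower than that for the cyclopropyl member, 7.3 kcal/mol.

What of the barrier and the C2-N8 distance at the transition state in this pair?

In this pair the lower barrier in electronic energy above the separated molecules at ωB97M-V/def2-TZVP//B3LYP-D3(BJ)/def2-SVP in the gas phase goes with the longer C2-N8 distance at the transition state.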